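How far along its path does the saddle point lie when this tetrazole gives up dinitrogen, and does this step go with others of its kind?

Let us begin with what the drawing offers, the groups on the reacting atoms, in `CN(C)C(=O)c1ccc(-[n:8]2[n:2][n:7][c:3](C)[n:5]2)cc1>>CN(C)C(=O)c1ccc([N-:8][N+:5]#[C:3]C)cc1.[N:7]#[N:2]`. A methyl group sits on C3, and a benzene ring sits on N8. The atoms N2, N7 and N5 carry no group at all: N2 and N5 are the two ring neighbours of N8, and N7 and N5 are the two ring neighbours of C3. The benzene ring bears one other group, a dimethylamide group, para to N8 and joined through its carbonyl carbon. The amide nitrogen holds two methyl groups.

The step drawn here, read from left to right, is a loss of dinitrogen from a 2,5-disubstituted tetrazole to a nitrile imine.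

Now walk round the reactant's ring. It is a five-membered ring of four nitrogen atoms and one carbon atom. Starting from N8, the way runs to N2, on to N7, on to C3, on to N5 and back to N8. Two bonds of that ring break in this step: C3-N7 and N8-N2. Cutting both opens the ring and divides it into two parts. One part is the pair N2 and N7, which leaves as dinitrogen, with N2-N7 drawn as its triple bond. The other part is the chain N8, N5, C3, which stays attached to the benzene ring at N8 and to the methyl group at C3. In this product C3-N5 is drawn as a triple bond, N5 carries a formal positive charge and N8 a formal negative charge. The reactant as drawn has no formal charges. The drawn step joins no two atoms that were apart: the other two changes are changes of order on bonds already present. The dimethylamide group appears unchanged on both sides. One molecule goes in and two come out.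

How far a bond has come means the share that it has made of its change in Wiberg bond order between the path's two ends; energies are electronic, at B3LYP-D3(BJ)/def2-SVP, in the gas phase, counted from the minimum at the reactant end of the path. This step's barrier is 38.5 kcal/mol and its reaction energy +17.5 kcal/mol. At the saddle point C3-N7 measures 1.78 Å (bond order 0.54) and N8-N2 measures 2.19 Å (bond order 0.30). 68%: so far, on the mean, the two breaking bonds have come at the saddle point; over 74 steps of the class, computed alike, the median is 68%, and the middle eight tenths run from 67% to 71%: this step lies at that median. Of these steps the half with a reaction energy of +20.4 kcal/mol or under has its saddle points at a median of 68%, the other half at 69%: within a point of each other: in this class the two halves do not part; this step is of the less uphill half. Its class beside two others computed alike, in the order of their median reaction energies; each gives that median and the median of how far the bonds have come at the saddle points: 205 steps of the kind a 1,3-dipolar cycloaddition of a nitrile sulfide to an alkyne: -75.4 kcal/mol, 18%; 120 steps of the kind a propargyl Claisen-type [3,3]-sigmatropic rearrangement to an allene: -24.9 kcal/mol, 38%; this step's own class, 74 steps: +20.4 kcal/mol, 68%. Eight of ten or more of the steps of this step's class keep within 3 points of its median; allow for as much on a next step of the class.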